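Describe the course of the step `CCO[C:1](=[CH2:6])[CH2:7][O:3][C:4]#[N:9]>>CCO[C:1]([CH2:6][N:9]=[C:4]=[O:3])=[CH2:7]` from the reactant end to the product end, and give its barrier and the sequence of its bond changes.

As drawn, C1 carries the ethoxy group, is joined by a double bond to the methylene carbon C6, and is joined by a single bond to the methylene carbon C7. C7 holds O3, and O3 is bonded to C4, the carbon of a cyano group whose nitrogen is N9. The step drawn here, read from left to right, is a [3,3]-sigmatropic rearrangement of an allylic cyanate or thiocyanate to an isocyanate or isothiocyanate. N9-C6 forms and O3-C7 breaks. In the drawn structures, C1-C6 drops to a single bond and C7-C1 rises to a double bond. C4-O3 also rises to a double bond, and N9-C4 drops from a triple to a double bond. O3, C4, N9, C6, C1 and C7 are the reacting atoms, and at the transition state they form a ring of six atoms.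

From these structures one would expect the electrons to flow round the ring in one motion. The path should then run in one stage through a single transition state, with no intermediate. The forecaster reasoned that a product lying well below the reactant should bring an early transition state. It assumed, probably wrongly, that the ethoxy oxygen would stabilise the partial positive charge on the allyl fragment as O3-C7 loosened; an allyl cation carries its charge on the end carbons, and an oxygen on the middle carbon, C1, cannot share it by resonance. It expected this supposed push to let the cleavage of O3-C7 run ahead of the formation of N9-C6. The forecaster thought the same oxygen should also trim the barrier.

For the numbers that now enter, unless something else is named, an energy here is an electronic energy at B3LYP-D3(BJ)/def2-SVP in the gas phase and a barrier is counted from the minimum at the reactant end of the path. For the bonds, charges are IAO charges and bond orders are Wiberg bond orders in the IAO basis. Watch N9-C6 and O3-C7 on the climb: 24% of the way along the stretch of the path in which the bonds change, the electronic energy at B3LYP-D3(BJ)/def2-SVP in the gas phase lies 16.7 kcal/mol above the minimum at the reactant end of the path; N9-C6 measures 2.56 Å (bond order 0.10), O3-C7 measures 1.90 Å (0.49).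

Where does the transition state lie? The transition state lies at 36% of the stretch of the path in which the bonds change. The blind forecast that the transition state would be early does not hold: judged by how far the bond changes have come at the transition state, 41% on average (under 40% early, over 60% late), the transition state is central; the per cent of the stretch says where it lies on the way, which is another measure.

Do N9-C6 and O3-C7 change together or one after the other? O3-C7 reaches half of its change at 28% of the stretch of the path in which the bonds change, and N9-C6 reaches half of its change at 63% of that stretch. At the transition state, O3-C7 is further along than N9-C6. On the sequence, the blind forecast that O3-C7 would change before N9-C6 along the path holds: along the path N9-C6 lags behind O3-C7. For the path as a whole, the forecast that the path would run in one stage holds: the path runs in one stage.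

How high is the climb? The calculation arrives at a barrier that comes to 23.4 kcal/mol in electronic energy above the minimum at the reactant end of the path at ωB97M-V/def2-TZVP//B3LYP-D3(BJ)/def2-SVP in the gas phase. The path itself carries a barrier that comes to 18.2 kcal/mol in electronic energy above the minimum at the reactant end of the path at B3LYP-D3(BJ)/def2-SVP in the gas phase. The blind forecast of 23.0 kcal/mol for the barrier in electronic energy above the minimum at the reactant end of the path at B3LYP-D3(BJ)/def2-SVP in the gas phase lies 4.8 kcal/mol over the calculated value.

Turn then again to N9-C6 and O3-C7: 96% of the way along the stretch of the path in which the bonds change, the electronic energy at B3LYP-D3(BJ)/def2-SVP in the gas phase lies 11.2 kcal/mol below the minimum at the reactant end of the path; N9-C6 measures 1.53 Å (bond order 0.88), O3-C7 measures 2.73 Å (0.01). From the point at 96% of that stretch the energy has 16.1 kcal/mol yet to fall to the minimum at the product end of the path. The calculation gives a reaction energy that comes to -27.3 kcal/mol in electronic energy between the minima at the two ends of the path at B3LYP-D3(BJ)/def2-SVP in the gas phase.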